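What sits around the ring? The step at hand is `C[C:7]1(C)[O:3][CH:4]=[C:2]1Br>>C[C:7](C)=[C:2](Br)[CH:4]=[O:3]`. The four-membered ring of the reactant holds O3, C4, C2 and C7. C7 is bonded to O3 and C2 and carries two methyl groups. C2 carries the bromine, and C4 carries one hydrogen and is double-bonded to C2.

Which bonds change? Set side by side, the two drawings show that O3-C7 breaks and the ring opens. C2-C7 rises to a double bond, O3-C4 rises to a double bond, and C4-C2 drops to a single bond. The step drawn here, read from left to right, is a four-electron ring opening of a 2H-oxete.

How high is the saddle point between the two ends, and what can "the barrier" mean when one saddle point can be quoted as several numbers? What follows is electronic energy at ωB97M-V/def2-TZVP on geometries from B3LYP-D3(BJ)/def2-SVP in the gas phase, with each barrier counted from the reactant at its lowest located minimum, wherever nothing else is named. On that footing the step has a barrier of 28.0 kcal/mol at ωB97M-V/def2-TZVP//B3LYP-D3(BJ)/def2-SVP in the gas phase, in electronic energy, above the reactant at its lowest located minimum.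

What happens as the bare electronic energy gives way to the other kinds of energy? Zero-point energy brings a barrier of 26.1 kcal/mol at ωB97M-V/def2-TZVP//B3LYP-D3(BJ)/def2-SVP in the gas phase, in electronic energy with zero-point energy, above the reactant at its lowest located minimum. Enthalpy places the step at a barrier of 26.2 kcal/mol at ωB97M-V/def2-TZVP//B3LYP-D3(BJ)/def2-SVP in the gas phase, in enthalpy, above the reactant at its lowest located minimum. The harmonic free energy comes next, with a barrier of 25.9 kcal/mol at ωB97M-V/def2-TZVP//B3LYP-D3(BJ)/def2-SVP in the gas phase, in free energy (harmonic, 1 atm), above the reactant at its lowest located minimum.

How are the soft vibrations handled? The treatment of low modes after Grimme gives each vibration an entropy between that of a harmonic oscillator and that of a free rotor, closer to the rotor the softer the vibration, while zero-point energy and enthalpy stay harmonic. With that treatment the calculation arrives at a barrier of 25.9 kcal/mol at ωB97M-V/def2-TZVP//B3LYP-D3(BJ)/def2-SVP in the gas phase, in free energy (low modes after Grimme, 1 atm), above the reactant at its lowest located minimum.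

And the standard state? The harmonic treatment then shows a barrier of 25.9 kcal/mol at ωB97M-V/def2-TZVP//B3LYP-D3(BJ)/def2-SVP in the gas phase, in free energy (harmonic, 1 M), above the reactant at its lowest located minimum. The treatment after Grimme, on the same standard state, shows a barrier of 25.9 kcal/mol at ωB97M-V/def2-TZVP//B3LYP-D3(BJ)/def2-SVP in the gas phase, in free energy (low modes after Grimme, 1 M), above the reactant at its lowest located minimum.

How large are these shifts at the level of the geometries? At B3LYP-D3(BJ)/def2-SVP in the gas phase, electronic energy with zero-point energy in place of electronic energy lowers the barrier, counted from the reactant at its lowest located minimum, by 1.9 kcal/mol. Next, at B3LYP-D3(BJ)/def2-SVP in the gas phase, enthalpy in place of electronic energy lowers the barrier, counted from the reactant at its lowest located minimum, by 1.8 kcal/mol. Then, at B3LYP-D3(BJ)/def2-SVP in the gas phase, free energy (harmonic, 1 atm) in place of electronic energy lowers the barrier, counted from the reactant at its lowest located minimum, by 2.1 kcal/mol.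

From where is the barrier counted? One molecule enters the step, so there is no complex and no pair of separated partners to choose between. A further starting point is the minimum that the path itself reaches, and from there the step has a barrier of 28.0 kcal/mol at ωB97M-V/def2-TZVP//B3LYP-D3(BJ)/def2-SVP in the gas phase, in electronic energy, above the minimum at the reactant end of the path.

Where does the step lead? The opened chain carries the bromine on C2, between the two methyl-bearing C7 and the C4 end. The step shows a reaction energy of -26.1 kcal/mol at B3LYP-D3(BJ)/def2-SVP in the gas phase, in electronic energy, between the minima at the two ends of the path. It also shows a reaction energy of -21.4 kcal/mol at ωB97M-V/def2-TZVP//B3LYP-D3(BJ)/def2-SVP in the gas phase, in electronic energy, between the minima at the two ends of the path.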